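What does it take to carry the silyl group of `[SiH3]C/C=C/Cl` from one end of its three-carbon chain to the other? The reaction as drawn is `Cl/[CH:1]=[CH:9]/[CH2:4][SiH3:5]>>Cl[C@@H:1]([SiH3:5])[CH:9]=[CH2:4]`.

As drawn, from left to right, this step is a 1,3-silyl shift of an allylsilane.

Start with the reactant. The silyl group sits on C4, a methylene carbon. C4 is joined to C9, and C9 is double-bonded to C1, which bears the chlorine. In the product, C1 carries hydrogen, chlorine, the silyl group and C9, and the double bond now lies at the far end of the chain. Si5-C1 forms and Si5-C4 breaks. C9-C1 drops to a single bond and C4-C9 rises to a double bond.

That leaves several open questions. Is there an intermediate on the way? How far has each silicon bond come at the top of the climb? How much does the whole move cost?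

On the path itself, the path runs in one stage. The saddle point has a single imaginary frequency of 457i cm-1. Which of the two silicon bonds carries that motion? Si5-C1 makes up 52% of the stretching of the two forming and breaking bonds in the imaginary mode, and Si5-C4 makes up 48% of the stretching of the two forming and breaking bonds in the imaginary mode.

Now the geometry at the top. The optimised structure has Si5-C1 at 2.31 Å and Si5-C4 at 2.36 Å at the transition state. The ordinary bonds at the ends of the path give the scale: Si5-C4 at 1.90 Å at the reactant end of the path and Si5-C1 at 1.91 Å at the product end of the path.

Distance is one measure of progress, and electrons shared are another. Here, by bond order is meant the Wiberg bond order in the IAO basis, by charge the IAO charge, at B3LYP-D3(BJ)/def2-SVP. The saddle point carries a bond order of 0.26 for Si5-C1 at the transition state and a bond order of 0.25 for Si5-C4. How far has each bond moved from its starting value? Si5-C1 stands at 27% of its change in bond order, and Si5-C4 stands at 75% of its change in bond order. Put as a plain comparison, at the transition state, Si5-C4 is further along than Si5-C1.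

What about the carbon frame in between? The calculation has a bond order of 1.31 for C4-C9 at the transition state and a bond order of 1.25 for C9-C1.

Where does this place the saddle point between reactant and product? On average the two forming and breaking bonds stand at 51% of their change in bond order, and the transition state is central.

What happens to the charge on the moving atom? The calculation sets 0.64 e on Si5 at the reactant end of the path beside 0.74 e on Si5 at the transition state. The carbon that takes on the silyl group has -0.17 e on C1 at the reactant end of the path and -0.31 e on C1 at the transition state.

That brings back the opening question of cost. Barriers are counted from the minimum at the reactant end of the path; unless something else is named they are given in electronic energy with zero-point energy, in the gas phase, at ωB97M-V/def2-TZVP//B3LYP-D3(BJ)/def2-SVP. On the geometries optimised at B3LYP-D3(BJ)/def2-SVP, the saddle point's and those of the minima on both sides, the barrier in electronic energy with zero-point energy above the minimum at the reactant end of the path in the gas phase comes to 51.0 kcal/mol at B3LYP-D3(BJ)/def2-SVP, 49.2 kcal/mol at M06-2X/6-31G(d), 48.4 kcal/mol at PBE0-D3(BJ)/def2-SVP, 50.0 kcal/mol at ωB97X-D/def2-TZVP and 48.8 kcal/mol at ωB97M-V/def2-TZVP.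

Does a change of medium move this figure? Going from the gas phase to the SMD (solvation model based on density) continuum model of acetonitrile at B3LYP-D3(BJ)/def2-SVP, in electronic energy, moves the barrier, counted from the reactant at its lowest located minimum, by 0.5 kcal/mol, which counts as about the same.

Where does the step end? The path closes with a 2.6 kcal/mol reaction energy in electronic energy with zero-point energy between the minima at the two ends of the path at ωB97M-V/def2-TZVP//B3LYP-D3(BJ)/def2-SVP in the gas phase.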